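Notes to self on `Fc1ccc([C@H:9]([CH2:6][CH:8]=[CH2:7])[CH:4]=[CH2:1])cc1>>Fc1ccc(/[CH:9]=[CH:4]\[CH2:1][CH2:7][CH:8]=[CH2:6])cc1`. Start from the drawing. C9 is the carbon that carries the fluorophenyl ring; it also carries the vinyl group C4-C1 and the allyl chain that starts at C6. The fluorine sits at the opposite end of the ring from C9. Reading across the arrow: C6-C9 breaks and C7-C1 forms. C9-C4 rises to a double bond, now next to the aryl ring, and C8-C6 rises to a double bond, while C4-C1 drops to a single bond and C7-C8 drops to a single bond. The reacting atoms form a ring of six atoms at the transition state, in the boat shape.

What would one say without any numbers? The forecaster reasoned that the boat should cost more than a chair, since the two three-carbon parts would face each other and repel through their filled orbitals. It thought the aryl group on C9 would spread out the radical-like character arising there and should bring the barrier down somewhat. The fluorine was expected to matter hardly at all. For the reaction energy, the forecaster argued that conjugation of the new double bond with the ring should stabilise the product, and that a disubstituted alkene would replace a terminal one. It expected the cis arrangement to twist away part of that gain, so that the step should end only slightly below its start.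

Convention for what comes next: the level is ωB97M-V/def2-TZVP//B3LYP-D3(BJ)/def2-SVP in the gas phase and the energies are given in electronic energy, unless something else is named; a barrier is counted from the reactant at its lowest located minimum. For the saddle point the calculation gives a barrier in electronic energy above the reactant at its lowest located minimum at ωB97M-V/def2-TZVP//B3LYP-D3(BJ)/def2-SVP in the gas phase that comes to 47.5 kcal/mol. On the height of this climb, the blind forecast of 37.0 kcal/mol for the barrier in electronic energy above the reactant at its lowest located minimum at ωB97M-V/def2-TZVP//B3LYP-D3(BJ)/def2-SVP in the gas phase lies 10.5 kcal/mol under the calculated value. The blind forecast of -3.0 kcal/mol for the reaction energy in electronic energy between the separate, relaxed molecules of the two sides at ωB97M-V/def2-TZVP//B3LYP-D3(BJ)/def2-SVP in the gas phase lies 0.9 kcal/mol under the calculated value and counts as a hit.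

Now the other kinds of energy for the same saddle point. With zero-point energy added, going from electronic energy to electronic energy with zero-point energy at B3LYP-D3(BJ)/def2-SVP in the gas phase lowers the barrier, counted from the reactant at its lowest located minimum, by 1.1 kcal/mol. The enthalpy of activation is the enthalpy difference between the saddle point and the starting minimum, meaning electronic energy plus zero-point and thermal terms. For that quantity, going from electronic energy to enthalpy at B3LYP-D3(BJ)/def2-SVP in the gas phase lowers the barrier, counted from the reactant at its lowest located minimum, by 1.6 kcal/mol. Next in line is the harmonic free energy: going from electronic energy to free energy (harmonic, 1 atm) at B3LYP-D3(BJ)/def2-SVP in the gas phase moves the barrier, counted from the reactant at its lowest located minimum, by 0.3 kcal/mol, which counts as about the same. Treating the low modes after Grimme leaves a barrier in free energy (low modes after Grimme, 1 atm) above the reactant at its lowest located minimum at ωB97M-V/def2-TZVP//B3LYP-D3(BJ)/def2-SVP in the gas phase that comes to 47.2 kcal/mol. Moving the standard state, one finds a barrier in free energy (low modes after Grimme, 1 M) above the reactant at its lowest located minimum at ωB97M-V/def2-TZVP//B3LYP-D3(BJ)/def2-SVP in the gas phase that comes to 47.2 kcal/mol.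

Finally the starting point of the count: taken from the end of the path itself, there is a barrier in electronic energy above the minimum at the reactant end of the path at ωB97M-V/def2-TZVP//B3LYP-D3(BJ)/def2-SVP in the gas phase that comes to 46.9 kcal/mol.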